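On seeing `C[C:7](=[O:1])/[CH:3]=[CH:4]\[O:2][C:5](=O)C(F)F>>C/[C:7]([O:1][C:5](=O)C(F)F)=[CH:3]/[CH:4]=[O:2]`, the forecaster thought that the geometry of the double bond C3-C4 would bring O1 and O2 close enough for C5 to be bridged by both. As drawn, from left to right, this step is a 1,5-shift of an acyl group between the two oxygens of an enol ester of a 1,3-dicarbonyl compound.

The drawing itself fixes the atoms. C7 carries the methyl group and O1, while O2 links C4 to C5, the carbonyl carbon of the difluoroacetyl group. O1-C5 forms and O2-C5 breaks. Across the bridge, C7-C3 rises to a double bond, C4-O2 rises to a double bond, O1-C7 drops to a single bond and C3-C4 drops to a single bond. What has to be known beyond this drawing? How high is the climb, how long are the two partial bonds to C5 at the saddle point, and where on the path does that saddle point stand?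

The forecaster pictured C5 at the saddle point as a carbon on its way to tetrahedral, with partial bonds to both oxygens. It reasoned that the two fluorine atoms would draw electron density away and make C5 a better target for O1. The forecaster judged that this activated group would lower the barrier compared with an unsubstituted acyl group. From this the forecaster inferred a figure for the barrier. The forecaster argued that the two ends of the bridge would be chemically similar, so the saddle point should be close to balanced and central. It expected the two partial bonds to be close in length, and it expected the breaking O2-C5 to be slightly shorter than the forming O1-C5.

Each of these claims needs its number. What does an energy mean in what comes next? The level is ωB97M-V/def2-TZVP//B3LYP-D3(BJ)/def2-SVP in the gas phase and the energies are given in free energy (harmonic, 1 M), unless something else is named; a barrier is counted from the reactant at its lowest located minimum.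

How do the two ends of the step compare? The calculation puts between them a 1.4 kcal/mol reaction energy in free energy (harmonic, 1 M) between the separate, relaxed molecules of the two sides at ωB97M-V/def2-TZVP//B3LYP-D3(BJ)/def2-SVP in the gas phase. For the climb itself, the step has a barrier in free energy (harmonic, 1 M) above the reactant at its lowest located minimum at ωB97M-V/def2-TZVP//B3LYP-D3(BJ)/def2-SVP in the gas phase that comes to 13.8 kcal/mol. The blind forecast of 28.0 kcal/mol for the barrier in free energy (harmonic, 1 M) above the reactant at its lowest located minimum at ωB97M-V/def2-TZVP//B3LYP-D3(BJ)/def2-SVP in the gas phase came out 14.2 kcal/mol too high.

Which distances does the breaking bond pass through? The path begins with O2-C5 at 1.37 Å at the reactant end of the path. The optimised structure then has O2-C5 at 1.68 Å at the transition state. The forecast of 1.85 Å for O2-C5 came out 0.17 Å too long.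

And the new bond on the other oxygen? The path closes with O1-C5 at 1.37 Å at the product end of the path. Back along it, the optimised structure has O1-C5 at 1.67 Å at the transition state. The forecast of 1.95 Å for O1-C5 came out 0.28 Å too long. How do the two distances stand against each other? O1-C5 at the transition state, 1.67 Å, and O2-C5, 1.68 Å, are about the same.

Distances alone leave open where on the path this point stands, and for that the bonds have to be weighed. The bond orders are of Wiberg's kind, in the IAO basis and the charges are IAO charges, at B3LYP-D3(BJ)/def2-SVP.

What do the oxygens show? The path opens with -0.43 e on O1 at the reactant end of the path and -0.31 e on O2. Its saddle point carries -0.36 e on O1 at the transition state and -0.34 e on O2.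

What of the bridge? The calculation has a C7-C3 bond order of 1.35 and a C3-C4 bond order of 1.39. Beside these stand a C4-O2 bond order of 1.43 and an O1-C7 bond order of 1.37.

That leaves the two bonds at C5, where the optimised structure has an O1-C5 bond order of 0.54 and an O2-C5 bond order of 0.52. How far have they come between the two ends? O1-C5 stands at 54% of its change in bond order, and O2-C5 stands at 49% of its change in bond order. The two forming and breaking bonds have made 51% of their change in bond order on average. The blind forecast that the transition state would be central holds: this is a central transition state.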